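`C=C(C)[N+:2](C)([C-:8](C)C)[CH3:1]`

C8-C1 is the bond to be made and C1-N2 the bond to be broken in `C=C(C)[N+:2](C)([C-:8](C)C)[CH3:1]>>C=C(C)[N:2](C)[C:8](C)(C)[CH3:1]`. In this step a carbon-carbon bond forms and a carbon-nitrogen bond breaks; the steps of its class, steps that start from one molecule, taken from a public data set and computed anew, all share this pattern of bonds between the same elements. In the steps of one class the same bonds change and the same ones share an atom; the members have at most 10 non-hydrogen atoms. The reactant is a single molecule with two formal charges on directly bonded atoms: plus on N2 and minus on C8. N2 is a quaternary nitrogen with four carbon substituents: C1, which is a methyl carbon, a second methyl group, C8, and a propenyl group attached through its central carbon, which also bears a methyl group and a double bond to a terminal methylene end. C8 bears two methyl groups beside N2, and it has three bonds in all, with no hydrogen on it. C1 carries three hydrogens, and N2 is its one bonded neighbour among the heavy atoms. The two bonds that change share C1: it is the atom that N2 holds in the reactant and C8 holds in the product. The product, `C=C(C)[N:2](C)[C:8](C)(C)[CH3:1]`, is an isomer of the reactant and carries no formal charge. Its new bond C8-C1 makes C8 a quaternary carbon with three methyl groups and N2 as substituents, a tert-butyl group on nitrogen, while N2 is a tertiary amine nitrogen with three carbon substituents: C8, a methyl group and the propenyl group. Both barriers count from the minimum at the reactant end of the path, at B3LYP-D3(BJ)/def2-SVP, with geometries and harmonic frequencies of that level, as an ideal gas at 298.15 K and 1 atm; in this class one molecule passes through the saddle point. A Gibbs free energy of activation adds to the electronic barrier the changes in zero-point energy, thermal enthalpy and, times minus the temperature, entropy. This step's barrier: 40.4 kcal/mol in electronic energy, 36.6 kcal/mol in free energy; the correction is -3.8 kcal/mol. Taken alone the entropy term amounts to -1.1 kcal/mol; with one molecule, translation is kept and rotation nearly so, and what changes is vibration. Counted over 135 of the class's steps, the correction has a median of -1.6 kcal/mol; the middle four fifths reach from -3.1 kcal/mol to -0.2 kcal/mol; the step told here lies under that range. For a further step of the class: its electronic barrier less 1.6 kcal/mol, margin 1.5 kcal/mol: enough in at least four of five counted steps. Applied here the rule yields 38.8 kcal/mol, the calculation 36.6 kcal/mol; that leaves 2.2 kcal/mol, which is outside the margin.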